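`C=CC[N+:8](=[CH2:6])[O-:7].CS(=O)(=O)[C:1](C)=[CH2:4]`

Two bonds have to be made in this step, C6-C4 and O7-C1. In the same step, C6-N8 drops to a single bond and C4-C1 drops to a single bond. Write the reaction down with its labels and keep it in front of you: `C=CC[N+:8](=[CH2:6])[O-:7].CS(=O)(=O)[C:1](C)=[CH2:4]>>C=CC[N:8]1[CH2:6][CH2:4][C@@:1](C)(S(C)(=O)=O)[O:7]1`. The step drawn here, read from left to right, is a 1,3-dipolar cycloaddition of a nitrone to an alkene.

Now read the two partners atom by atom. The nitrone is `C=CC[N+:8](=[CH2:6])[O-:7]`. In it N8 carries the positive formal charge and O7 the negative one, C6 is a methylene end joined to N8 by a double bond, and an allyl group hangs on N8. You will see the double bond of the allyl group drawn unchanged on the right-hand side, so you can leave it out of your reckoning. The alkene is `[CH2:4]=[C:1](C)S(C)(=O)=O`. Its double bond joins the methylene end C4 to C1, and C1 bears a methyl group and a methylsulfonyl group. Read the labels across the arrow and you see how the partners join: C6 goes to the unsubstituted end C4, and O7 goes to C1, the carbon with both substituents. The product is `C=CC[N:8]1[CH2:6][CH2:4][C@@:1](C)(S(C)(=O)=O)[O:7]1`. Its ring holds five atoms, N8, C6, C4, C1 and O7, and C1 is now a stereocentre with O7, C4, the methyl group and the methylsulfonyl group around it. The transition state is endo, with the methylsulfonyl group as the reference group on the alkene.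

You need two conventions for the numbers that come now. Unless something else is named, an energy here is an electronic energy at B3LYP-D3(BJ)/def2-SVP in the gas phase and a barrier is counted from the complex of the two partners. The charges are IAO charges and the bond orders are of Wiberg's kind, in the IAO basis.

Where along the path does the transition state lie? 46% of the stretch of the path in which the bonds change lies before the transition state. Look at C6 with C4, and at O7 with C1, at that very point: once 46% of the stretch of the path in which the bonds change lies behind, the electronic energy at B3LYP-D3(BJ)/def2-SVP in the gas phase has come to 11.2 kcal/mol above the complex of the two partners; C6-C4 measures 2.09 Å (bond order 0.44), O7-C1 measures 2.19 Å (0.30).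

How high is the climb, then? The calculation gives a barrier of 11.2 kcal/mol at B3LYP-D3(BJ)/def2-SVP in the gas phase, in electronic energy, above the complex of the two partners, and beside it stands a barrier of 14.6 kcal/mol at ωB97M-V/def2-TZVP//B3LYP-D3(BJ)/def2-SVP in the gas phase, in electronic energy, above the complex of the two partners.

How far have the two forming bonds come at this saddle point? At the transition state the two forming bonds stand, on average, at 37% of their change in bond order; under 40% counts as early and over 60% as late, so it is early; the per cent of the stretch measures something else, the place on the way. The path runs in one stage.

Walk on along the path and look once more at C6 with C4 and at O7 with C1: once 98% of the stretch of the path in which the bonds change lies behind, the electronic energy at B3LYP-D3(BJ)/def2-SVP in the gas phase has come to 17.6 kcal/mol below the complex of the two partners; C6-C4 measures 1.56 Å (bond order 0.96), O7-C1 measures 1.58 Å (0.86). From the point at 98% of that stretch the energy has 7.6 kcal/mol yet to fall to the minimum at the product end of the path. The step as drawn has a reaction energy of -25.2 kcal/mol at B3LYP-D3(BJ)/def2-SVP in the gas phase, in electronic energy, between the minima at the two ends of the path.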